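How high is the barrier of this step, and what does its transition state look like?

Let us begin with what the forecaster could see: the drawn structures and the bonds that change, and it could see no number of the calculation. The step as drawn is `Br[C:3]([CH:8]=[CH2:7])=[CH2:6].CC(C)OC[CH:4]=[O:1]>>CC(C)OC[C@H:4]1[CH2:7][CH:8]=[C:3](Br)[CH2:6][O:1]1`. As drawn, from left to right, this step is a hetero-Diels-Alder reaction of a diene with a heterodienophile. Partner A is `[CH2:7]=[CH:8][C:3](=[CH2:6])Br`, which bears C3, C6, C7 and C8, and partner B is `CC(C)OC[CH:4]=[O:1]`, which bears O1 and C4.

Take the structures slowly. C6 and C7 are the two methylene ends of partner A, and the bromine sits on C3. C4 is the aldehyde carbon of partner B, and O1 is its oxygen. Two bonds form, C7-C4 and C6-O1. C8-C3 rises to a double bond. C7-C8 drops to a single bond, C3-C6 drops to a single bond, and C4-O1 drops to a single bond. The product ring holds six atoms: O1, C4, C7, C8, C3 and C6.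

Now follow the forecaster from those structures. The forecaster reasoned that the aldehyde would offer a mediocre orbital match. One new bond would join carbon to oxygen, and no acid would be there to polarize the carbonyl. The forecaster thought that the bromine on C3 would weaken the donating ability of the diene. The forecaster concluded that the barrier should stand above that of an ordinary carbon-carbon closure.

For the two new bonds, the forecaster judged C4 to be the electrophilic end of the aldehyde. It judged C7 to be the more nucleophilic end of the diene, probably mistakenly: with the bromine on C3, that end would normally be C6. The forecaster reasoned that the two new bonds would be unequal at the transition state. C7-C4 should be the shorter of them, and C6-O1 should be the longer. The forecaster expected a moderately exothermic step with both bonds partly formed. The transition state should then sit midway along the path.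

Now to the height of the climb, with one note on the terms: what follows is enthalpy at M06-2X/def2-TZVP on geometries from B3LYP-D3(BJ)/def2-SVP in the gas phase, with each barrier counted from the separated molecules, wherever nothing else is named. Take electronic energy, split into its parts: the 26.0 kcal/mol of electronic energy to distort partner A, the 13.7 kcal/mol of electronic energy to distort partner B and the electronic interaction energy of -22.7 kcal/mol between them add up to the barrier of 17.0 kcal/mol in electronic energy above the separated molecules at B3LYP-D3(BJ)/def2-SVP in the gas phase. Back in enthalpy, the step has a 24.3 kcal/mol barrier above the separated molecules, in enthalpy at M06-2X/def2-TZVP//B3LYP-D3(BJ)/def2-SVP in the gas phase. The blind forecast of 27.0 kcal/mol for the barrier in enthalpy above the separated molecules at M06-2X/def2-TZVP//B3LYP-D3(BJ)/def2-SVP in the gas phase was 2.7 kcal/mol too high. Across the whole step, the calculation arrives at a reaction energy that comes to -26.0 kcal/mol between the separate, relaxed molecules of the two sides, in enthalpy at M06-2X/def2-TZVP//B3LYP-D3(BJ)/def2-SVP in the gas phase.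

Now the path itself. Along the path the bonds change in one stage. At the saddle point, the optimised structure has C7-C4 at 2.03 Å at the transition state. The forecast of 2.05 Å for C7-C4 was 0.02 Å too long, which counts as a hit. The closure through oxygen comes out with C6-O1 at 2.02 Å. The forecast of 2.35 Å for C6-O1 was 0.33 Å too long. For scale, the computed path ends with C7-C4 at 1.53 Å at the product end of the path and C6-O1 at 1.41 Å.

A second measure of the saddle point comes next. By bond order is meant the Wiberg bond order in the IAO basis, by charge the IAO charge, at B3LYP-D3(BJ)/def2-SVP. Along the carbon chain of partner A, the structure has C7-C8 with a bond order of 1.40 at the transition state, C8-C3 with a bond order of 1.40 and C3-C6 with a bond order of 1.46. The carbonyl shows C4-O1 with a bond order of 1.43. The new bonds appear as C7-C4 with a bond order of 0.46 and C6-O1 with a bond order of 0.37. C7-C4 has covered 47% of the way to its product bond order, and C6-O1 has covered 38% of the way to its product bond order. The two forming bonds have made 42% of their change in bond order on average. The blind forecast that the transition state would be central holds: the transition state is central.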